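The question: in the reaction `N(C(/[CH:8]=[CH:3]/c1c(ccc2cc(-c3cc(ccc3)O)ccc12)O)=O)c1ccccc1.[cH:5]1[cH:4][cH:2]o[cH:6]1>>c1cc(cc(-c2cc3c(c(c(O)cc3)[C@@H:3]3[C@@H:8](C(=O)Nc4ccccc4)[C@H:6]4[CH:5]=[CH:4][C@@H:2]3O4)cc2)c1)O`, how high is the barrier and how long are the two new carbon-carbon bonds at the saddle point?

On the left stands the substrate, in which an alkene joins C8 and C3. C8 bears the amide carbonyl, whose nitrogen carries a phenyl ring. C3 bears a naphthalene ring with a hydroxyl group on the carbon next to the point of attachment and a hydroxyphenyl group on its other ring. The furan is a five-membered ring with one oxygen. That oxygen lies between C2 and C6, with C2 bonded to C4 and C6 bonded to C5. Two bonds form: C3-C2 and C8-C6. C8-C3 falls to a single bond, C2-C4 and C5-C6 drop to single bonds, and C4-C5 rises to a double bond. In the product the oxygen bridges C2 and C6.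

In kind, the step is a Diels-Alder reaction.

The forecaster was shown the structures, the bonds that change, the method and what was asked, and no number. The forecaster reasoned that the step would cost the furan the stabilisation of its ring. It thought the amide carbonyl would withdraw only moderately because its nitrogen would donate into it. It thought the hydroxynaphthyl group would donate into the alkene and lower its electrophilicity further. The forecaster expected the aryl ring to twist as C3 pyramidalised and to lose conjugation. It reasoned that all of this would raise the barrier. The forecaster argued that dispersion with the furan would help at the saddle point and that an electronic energy would include no entropy penalty.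

On the geometry, the forecaster reasoned that the carbonyl would make C3 the electrophilic end. It expected the furan to begin bonding there and to leave negative charge at C8, where the amide could stabilise it. The forecaster inferred a shorter C3-C2 bond from this. It reasoned that the twisted naphthyl group at C3 would hinder that approach. It thought that group could stabilise charge or radical character at C3 and offset part of the polarisation. The forecaster concluded that the two new bonds would differ moderately, with C3-C2 the shorter.

The source of the geometries and energies is OrbMol v2 (a neural network potential). The potential was trained to match ωB97M-V with def2-TZVPD. Geometries and energies both include a correction from a small network taught on related steps at the potential's target DFT level. Barriers count from the separate molecules, as gas-phase electronic energy.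

The computation returns a 21.5 kcal/mol barrier. The blind forecast of 21.0 kcal/mol for the barrier lies 0.5 kcal/mol under the calculated value. For the step as a whole it has a -6.5 kcal/mol reaction energy, between the isolated, relaxed molecules of the two sides. One starting conformer underlies the barrier.

Bond orders (Wiberg) and charges were computed with GFN2-xTB. The two new bonds show C3-C2 with a bond order of 0.41 at the saddle point and C8-C6 with a bond order of 0.36. The alkene carbons are joined by C8-C3 with a bond order of 1.37. The furan carbons carry C2-C4 with a bond order of 1.29, C4-C5 with a bond order of 1.57 and C5-C6 with a bond order of 1.29.

Now the distances. The two new bonds come to C3-C2 measuring 1.57 Å at the product end of the path and C8-C6 measuring 1.57 Å at the product end. Against that stands C3-C2 measuring 2.05 Å in the transition state. The forecast of 2.12 Å for C3-C2 is 0.07 Å longer than the calculated value. The other bond shows C8-C6 of length 2.13 Å at the saddle. The forecast of 2.30 Å for C8-C6 is 0.17 Å longer than the calculated value. The carbonyl group on the alkene lies under the diene (endo), and the other approach is not told here.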